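`[CH2:9]=[N+:4]=[N-:1].CCO[C:2]#[CH:3]>>CCO[C:2]1=[CH:3][CH2:9][N:4]=[N:1]1`

`[CH2:9]=[N+:4]=[N-:1].CC(C)[C:2]#[CH:3]>>CC(C)[C:2]1=[CH:3][CH2:9][N:4]=[N:1]1`

One class holds both reactions shown: taken from left to right as drawn, either one is a 1,3-dipolar cycloaddition of a diazo compound to an alkyne.

The ethoxy member and the isopropyl member start from the same diazomethane: C9 is bonded to N4 and N4 to N1, with a formal plus charge on N4 and a formal minus charge on N1. The second molecule on each left-hand side is an alkyne with C2 and C3 joined by a triple bond and a hydrogen on C3. Each right-hand side holds one uncharged molecule with a ring of five atoms: C2, C3, C9, N4 and N1. The new bonds are C9-C3 and N1-C2. C9-N4 drops to a single bond, and C3-C2 is triple on the left-hand side and double on the right-hand side. No bonded pair of atoms comes apart. The one group that changes is the group on C2: the ethoxy member has ethoxy there, attached through oxygen, and the isopropyl member has isopropyl, attached through its central carbon. On each side of each reaction, this group sits directly on C2, an atom whose bonds change.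

Only the level changes; the reaction energies stay electronic and in the gas phase; lower means further towards the negative; at 1.0 kcal/mol or less apart, two reaction energies are too close to call; right-hand side less left-hand side, taken between the separate, relaxed molecules of the two sides: that is either member's reaction energy; the structures of reactants and products were optimised once, at B3LYP-D3(BJ)/def2-SVP, and both levels use them.

The ethoxy member has a reaction energy of -64.1 kcal/mol at B3LYP-D3(BJ)/def2-SVP, the isopropyl member one of -56.1 kcal/mol; the ethoxy member's reaction energy is the lower of the two, by 8.0 kcal/mol.

At ωB97M-V/def2-TZVP the ethoxy member shows a reaction energy of -66.0 kcal/mol, the isopropyl member one of -57.9 kcal/mol, so that the ethoxy member lies 8.1 kcal/mol lower.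

The isopropyl member's reaction energy less the ethoxy member's equals the energy of an exchange on paper, in which the isopropyl member's reaction runs forwards and the ethoxy member's backwards.

The ethoxy member's reaction energy shifts by -1.9 kcal/mol between B3LYP-D3(BJ)/def2-SVP and ωB97M-V/def2-TZVP; the isopropyl member's shifts by -1.8 kcal/mol; that takes the difference from +8.0 kcal/mol to +8.1 kcal/mol: a change of 0.1 kcal/mol.

For this class the count runs over 329 pairs, which draw on 315 reactions: this change of level shifts a reaction energy by 2.5 kcal/mol and the difference within a pair by 0.5 kcal/mol, median sizes; in eight pairs out of ten the difference changes by at most 1.6 kcal/mol; for the 261 pairs that can be ranked at B3LYP-D3(BJ)/def2-SVP, the ranking at ωB97M-V/def2-TZVP is the same in 236, reversed in 6 and too close to call in 19; that count includes this pair.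

Looking ahead to the next pair of this class, estimate the difference at ωB97M-V/def2-TZVP by the one at B3LYP-D3(BJ)/def2-SVP; eight times out of ten the two lie within 1.6 kcal/mol; of the 261 ranked pairs the ranking survives in 236; the 0.5 kcal/mol of a difference compares with 2.5 kcal/mol for a reaction energy on its own: at least double; agreement between the two settings is counted; the accuracy of either level is a separate matter.

Held against that rule, this pair's difference changes by 0.1 kcal/mol, within the rule's 1.6 kcal/mol; the ranking is the same both times: the ethoxy member lies lower at B3LYP-D3(BJ)/def2-SVP and at ωB97M-V/def2-TZVP.

How often such an estimate holds was counted on some computed cases of the class; for further cases it may hold less often.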